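`N#CC[N:8]=[N+:9]=[N-:5].CO[C:3]1=[CH:2]CCC1=O>>CO[C@:3]12C(=O)CC[C@H:2]1[N:5]=[N:9][N:8]2CC#N`

`CC[N:8]=[N+:9]=[N-:5].CO[C:3]1=[CH:2]CCC1=O>>CC[N:8]1[N:9]=[N:5][C@@H:2]2CCC(=O)[C@:3]12OC`

The two reactions drawn here belong to one class: read from left to right, each is a 1,3-dipolar cycloaddition of an azide to an alkene.

The single change between the two structures is the group on N8: a cyanomethyl group in the cyanomethyl member, an ethyl group in the ethyl member. N8 is an azide nitrogen that gains a bond to carbon, and the changed group sits directly on this reacting atom. In the cyanomethyl group, a methylene carbon links N8 to the cyano group; in the ethyl group, a methylene carbon links N8 to a methyl group. The azide chain runs N8, N9, N5, with N5 at its end. Both members share one partner, a five-membered cyclic ketone with a ring double bond between C3 and C2. C3 bears a methoxy group and is bonded to the ketone carbon, while C2 bears one hydrogen. In both members, two bonds form: N8-C3 and N5-C2. No bond breaks as drawn. C3-C2 drops to a single bond, and N8-N9 drops to a single bond. Each product is bicyclic: a five-membered ring of N8, N9, N5, C2 and C3, with a double bond drawn between N9 and N5, is fused to the carbocycle along C3-C2. The ketone and the methoxy group remain in place, and the group on N8 now stands on a ring nitrogen.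

Every barrier below is an electronic energy in the gas phase; either member's barrier starts from the separated molecules; each structure is the one optimised at B3LYP-D3(BJ)/def2-SVP, whatever the level of its energy; gaps of 1.0 kcal/mol or less are left uncalled.

The cyanomethyl member's barrier stands at 20.6 kcal/mol and the ethyl member's at 22.8 kcal/mol at M06-2X/def2-TZVP; between the two lies a gap of 2.2 kcal/mol, the cyanomethyl member being the lower.

At ωB97M-V/def2-TZVP one finds a barrier of 17.5 kcal/mol for the cyanomethyl member and of 19.6 kcal/mol for the ethyl member: the two lie 2.1 kcal/mol apart, and the cyanomethyl member has the lower barrier.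

Set against M06-2X/def2-TZVP, ωB97M-V/def2-TZVP moves the cyanomethyl member's barrier by -3.1 kcal/mol and the ethyl member's by -3.2 kcal/mol; the ethyl member's barrier less the cyanomethyl member's makes a gap of +2.2 kcal/mol before the change and of +2.1 kcal/mol after, a move of 0.1 kcal/mol.

Taking the counted pairs of the class together, 648 pairs of 640 reactions, the median size of a barrier's move is 2.3 kcal/mol, that of a gap's move 0.2 kcal/mol; 0.4 kcal/mol or less is the move of eight gaps in ten; among the 374 pairs with a called gap at M06-2X/def2-TZVP the order is the same at ωB97M-V/def2-TZVP for 353, the other way round for none and too close to call for 21; the count takes in this pair too.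

For a further pair of this class, the gap at M06-2X/def2-TZVP stands for the gap at ωB97M-V/def2-TZVP, give or take 0.4 kcal/mol in eight cases of ten; a single barrier is another matter: its median move, 2.3 kcal/mol, is at least twice the gap's, 0.2 kcal/mol; these numbers leave aside how near either level comes to the truth.

With 0.1 kcal/mol, the move of this pair's gap lies within the allowance of 0.4 kcal/mol; and the order stands: the lower barrier is the cyanomethyl member's at M06-2X/def2-TZVP and at ωB97M-V/def2-TZVP.

How often such an estimate holds was counted on some computed cases of the class; for further cases it may hold less often.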